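The forecaster had the structures, the bonds that change, the level of theory, the medium and the question asked; it had no number from the calculation. The step as drawn is `COC(=O)[N-:3][N+:5](C)=[CH2:2].C[C:1](C)=[CH2:6]>>COC(=O)[N:3]1[N:5](C)[CH2:2][C:1](C)(C)[CH2:6]1`. As drawn, from left to right, this step is a 1,3-dipolar cycloaddition of an azomethine imine to an alkene. Partner A is `[CH2:2]=[N+:5](C)[N-:3]C(=O)OC`, which bears C2, N3 and N5, and partner B is `[CH2:6]=[C:1](C)C`, which bears C1 and C6.

In partner A, N3 carries the ester group and a formal negative charge. N5 carries a methyl group and a formal positive charge, and it is double-bonded to the methylene carbon C2. In partner B, C6 is a terminal methylene carbon and C1 carries two methyl groups. Two bonds form, C2-C1 and N3-C6. The C2-N5 double bond drops to a single bond, and the C1-C6 double bond drops to a single bond as well. The product has a five-membered ring. In it, N3 keeps the ester group, N5 keeps its methyl group, and C1 has four carbon neighbours.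

The forecaster reasoned that the ester group would temper the nucleophilicity of N3. It reasoned that C2 would be the electrophilic end of partner A. The forecaster expected the C2-C1 contact to stay long at the transition state, since C1 would become quaternary. It expected N3-C6 to be the shorter contact, since that bond would join a nitrogen with a lone pair to a terminal carbon. It concluded that the transition state would be central. The forecaster reasoned that partner A should react readily. It reasoned that the unactivated alkene, the tempered N3 and the bond to a doubly substituted carbon should all add to the cost. It guessed one value for the barrier above the complex of the two partners.

The calculation takes up these points one at a time. The path has a single stage, with a single imaginary frequency of 390i cm-1 at the saddle point. Of the stretching of the two forming bonds in the imaginary mode, C2-C1 makes up 64%.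

Take the carbon-carbon contact, where the optimised structure has C2-C1 at 2.17 Å at the transition state. The forecast of 2.40 Å for C2-C1 is 0.23 Å longer than the calculated value. For the nitrogen-carbon contact, the same structure shows N3-C6 at 2.30 Å. The forecast of 2.15 Å for N3-C6 is 0.15 Å shorter than the calculated value and counts as a hit. The guess that N3-C6 would be the shorter contact, however, does not hold: C2-C1 is the shorter one at the transition state. The ring of the product carries C2-C1 at 1.55 Å at the product end of the path and N3-C6 at 1.46 Å.

The electronic description comes next. Charges are IAO charges and bond orders are Wiberg bond orders in the IAO basis, at B3LYP-D3(BJ)/def2-SVP. On partner A, the calculation has N3 with a charge of -0.38 e at the reactant end of the path and N3 with a charge of -0.32 e at the transition state. The same partner shows C2 with a charge of -0.23 e at the reactant end of the path and C2 with a charge of -0.17 e at the transition state. On partner B, the terminal carbon appears as C6 with a charge of -0.31 e at the reactant end of the path and C6 with a charge of -0.26 e at the transition state. Its neighbour appears as C1 with a charge of 0.04 e at the reactant end of the path and C1 with a charge of 0.00 e at the transition state.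

The saddle point itself has a bond order of 0.39 for C2-C1 and a bond order of 0.29 for N3-C6. The two drawn double bonds stand at a bond order of 1.35 for C2-N5 and a bond order of 1.51 for C1-C6. Measured along the whole path, C2-C1 stands at 40% of its change in bond order, and N3-C6 stands at 29% of its change in bond order. On average the two forming bonds stand at 35% of their change in bond order. The blind forecast that the transition state would be central does not hold: the transition state is early.

That leaves the energy of the step. Unless something else is named, an energy here is an electronic energy at ωB97M-V/def2-TZVP on geometries from B3LYP-D3(BJ)/def2-SVP in the gas phase and a barrier is counted from the complex of the two partners. For the path from end to end, the calculation has a reaction energy of -39.4 kcal/mol at ωB97M-V/def2-TZVP//B3LYP-D3(BJ)/def2-SVP in the gas phase, in electronic energy, between the minima at the two ends of the path. At the saddle point, the 16.6 kcal/mol of electronic energy to distort partner A, the 10.7 kcal/mol of electronic energy to distort partner B and the electronic interaction energy of -19.2 kcal/mol between them add up to the barrier of 8.1 kcal/mol in electronic energy above the separated molecules at B3LYP-D3(BJ)/def2-SVP in the gas phase. Counted from the complex, the step has a barrier of 17.5 kcal/mol at ωB97M-V/def2-TZVP//B3LYP-D3(BJ)/def2-SVP in the gas phase, in electronic energy, above the complex of the two partners. The blind forecast of 18.0 kcal/mol for the barrier in electronic energy above the complex of the two partners at ωB97M-V/def2-TZVP//B3LYP-D3(BJ)/def2-SVP in the gas phase lies 0.5 kcal/mol over the calculated value and counts as a hit.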